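Student: How high is the barrier when `O=CO` takes the dimethylamino group and a ring hydrogen from `CN(C)C1CC1`, and what does the saddle point look like?

Tutor: Let me begin with what a forecaster thought who saw only the drawn structures. The forecaster reasoned that the carbon-nitrogen bond to be given up would be a strong, unactivated single bond to a saturated ring carbon. It reasoned that the hydrogen to be removed would sit in a short and strong carbon-hydrogen bond of the three-membered ring, with no activating group beside it. The forecaster expected the unsaturated three-membered ring of the product to be costly, so that the product side should lie high above the reactants. It also thought the carbonyl carbon would be a poor electrophile toward a tertiary amine. From four bonds changing and a costly product side, the forecaster concluded that the transition state should be late. It expected the new carbon-nitrogen bond to be fairly short there, and it expected the hydrogen to stand closer to oxygen than to carbon. The barrier, it guessed, should be among the highest for neutral steps of this kind.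

Now read the structures yourself. The whole reaction is `O[CH:2]=[O:8].C[N:1](C)[CH:3]1C[CH2:6]1>>C[N:1](C)[CH:2](O)[OH:8].C1[CH:6]=[CH:3]1`. In the reactants N1 is bonded to the ring carbon C3, and H6 sits on the neighbouring ring carbon C6. In the products N1 is bonded to C2 and the former H6 to O8. So C2-N1 forms and O8-H6 forms, while C6-H6 breaks and N1-C3 breaks. C2-O8 drops to a single bond, and C6-C3 rises to a double bond, which leaves `C1=CC1` beside `CN(C)C(O)O`. At the transition state the reacting atoms form a ring of six atoms.

The energies are electronic energies at B3LYP-D3/TZVP in the gas phase, each side as the set optimised it, each molecule on its own: the energies and the saddle point come from the RGD1 data set, which assigned the saddle point to this reaction with a trained classifier and reports no path followed from it at a DFT level. Ours are the bond orders (Wiberg, IAO basis) and the IAO charges, at B3LYP-D3(BJ)/def2-SVP on the set's geometries.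

Take the geometry of the saddle point bond by bond. The optimised structure has C2-N1 measuring 1.51 Å at the transition state. On this carbon-nitrogen distance, the forecast of 1.85 Å for C2-N1 was 0.34 Å too long. The hydrogen comes next, and the calculation finds O8-H6 measuring 1.03 Å. The forecast of 1.20 Å for O8-H6 was 0.17 Å too long. The two bonds that break appear as C6-H6 measuring 1.74 Å and N1-C3 measuring 1.94 Å.

The bond orders say how far each bond has changed in this one picture. For the two bonds that form, C2-N1 stands at 89% of its change in bond order, and O8-H6 stands at 78% of its change in bond order. For the two that break, C6-H6 stands at 80% of its change in bond order, and N1-C3 stands at 56% of its change in bond order. At the transition state, C2-N1 is further along than N1-C3. The two bonds that only change their order show up as C2-O8 with a bond order of 1.06 at the transition state and C6-C3 with a bond order of 1.40. Over the set, the four forming and breaking bonds have made 76% of their change in bond order on average. Regarding the position of the saddle point between the two sides, the blind forecast that the transition state would be late holds: the transition state is late.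

Last, the energies you asked about. The products come out with a 45.4 kcal/mol reaction energy. The way back meets a 9.4 kcal/mol reverse barrier above the separate products. In the forward direction the computed result is a 54.9 kcal/mol barrier above the separate reactants. Against that figure, the blind forecast of 70.0 kcal/mol for the barrier was 15.1 kcal/mol too high.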